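`C[N+:4](=[CH2:9])[N-:5]C(=O)C(F)(F)F.C/[CH:8]=[CH:2]\CC#N`

Two bonds have to be made here, C9-C8 and N5-C2; hold them in mind as you read the reaction as drawn: `C[N+:4](=[CH2:9])[N-:5]C(=O)C(F)(F)F.C/[CH:8]=[CH:2]\CC#N>>C[N:4]1[CH2:9][C@H:8](C)[C@H:2](CC#N)[N:5]1C(=O)C(F)(F)F`. One word of language for tracking these bonds: by bond order is meant the Wiberg bond order in the IAO basis.

Now take the partners one at a time. The left partner is `C[N+:4](=[CH2:9])[N-:5]C(=O)C(F)(F)F`. Its chain runs C9, N4, N5. C9 is a methylene end, double-bonded to N4. N4 bears a methyl group and a formal positive charge. N5 bears a formal negative charge and the trifluoroacetyl group. The other partner is `C/[CH:8]=[CH:2]\CC#N`, with the double bond C8-C2. C8 bears a methyl group, and C2 bears the cyanomethyl group. Now see what the drawing takes away: C9-N4 drops to a single bond, and C8-C2 drops to a single bond.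

The product `C[C@H:8]1[CH2:9][N:4](C)[N:5](C(=O)C(F)(F)F)[C@H:2]1CC#N` carries a five-membered ring. Walk round it and you meet N4, C9, C8, C2 and N5, with N5 joined back to N4. C8 keeps its methyl group and C2 its cyanomethyl group.

As drawn, from left to right, this step is a 1,3-dipolar cycloaddition of an azomethine imine to an alkene.

The methylene carbon C9 has to find C8, the carbon with the methyl group, and N5 has to find C2, the carbon with the cyanomethyl group. The path you are about to follow runs through the exo transition state. To fix terms, the level is B3LYP-D3(BJ)/def2-SVP in the gas phase and the energies are given in electronic energy, unless something else is named; a barrier is counted from the complex of the two partners.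

Look at C9-C8 and N5-C2 now: the point at 1% of the stretch of the path in which the bonds change has an electronic energy at B3LYP-D3(BJ)/def2-SVP in the gas phase of 4.9 kcal/mol above the complex of the two partners, with 2.79 Å for C9-C8 (bond order 0.06), 2.66 Å for N5-C2 (0.05). Keep N4 in view as well: it stands between C9 and N5 in the drawn structure.

Where does the transition state lie? The transition state comes at 43% of the stretch of the path in which the bonds change. How high does the climb go? The calculation arrives at a barrier of 11.6 kcal/mol at B3LYP-D3(BJ)/def2-SVP in the gas phase, in electronic energy, above the complex of the two partners. Beside it stands a barrier of 17.1 kcal/mol at ωB97M-V/def2-TZVP//B3LYP-D3(BJ)/def2-SVP in the gas phase, in electronic energy, above the complex of the two partners. How far have the two forming bonds come at the transition state? The two forming bonds have made 34% of their change in bond order at the transition state, on average: by that measure (under 40% early, over 60% late) it is early; where it lies on the way, in per cent of the stretch, is another measure. Along the path the bonds change in one stage.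

Turn back now to the atoms C9, C8, N5 and C2. Where do C9-C8 and N5-C2 stand toward the close of the stretch? The point at 99% of the stretch of the path in which the bonds change has an electronic energy at B3LYP-D3(BJ)/def2-SVP in the gas phase of 20.6 kcal/mol below the complex of the two partners, with 1.55 Å for C9-C8 (bond order 0.96), 1.65 Å for N5-C2 (0.86). At 99% of that stretch the path is not yet at its end: the energy there lies 10.9 kcal/mol above the minimum at the product end of the path. The step as a whole comes out with a -31.5 kcal/mol reaction energy at B3LYP-D3(BJ)/def2-SVP in the gas phase, in electronic energy, between the minima at the two ends of the path.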